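Look at this reaction with me: `C[S@@:4]([CH2:8][C:9](Br)=[CH2:1])=[O:3]>>C[S:4][O:3][CH2:1][C:9](Br)=[CH2:8]`. The bond to be made is C1-O3, and the bond to be broken is C8-S4. The step drawn here, read from left to right, is a [2,3]-sigmatropic rearrangement of an allylic sulfoxide or selenoxide (the Mislow-Evans type).

What do you start from? You start from a sulfoxide. Its sulfur, S4, is bonded to a methyl group, to the oxygen O3 and to the methylene carbon C8. C8 is bonded to C9, and C9 carries a bromine atom and a double bond to C1, which is a methylene end. That gives you a chain of three carbons, C8, C9 and C1, with sulfur at one end of it.

What do you end with? You end with another open chain. The methyl group is bonded to S4, S4 to O3, O3 to C1, and C1 to C9. C9 is doubly bonded to C8, and C8 is now the methylene end. The oxygen has left its place as a terminal atom on sulfur and now stands between sulfur and carbon.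

Which other bonds change? Go along the chain. C1-C9 drops to a single bond. C9-C8 rises to a double bond. S4-O3 drops to a single bond. The carbon-carbon double bond of the product therefore stands at the other side of C9.

How many atoms take part? Count them: S4, O3, C1, C9 and C8. At the saddle point these reacting atoms form a ring of five atoms, and you can walk round it from S4 to O3, from O3 to C1, from C1 to C9, from C9 to C8 and from C8 back to S4.

What does the step bear at those atoms? C9, the middle carbon of the three, carries the bromine atom on both sides of the arrow, and it has no hydrogen. C1 and C8 each carry two hydrogens on both sides. S4 carries the methyl group on both sides, and the bond from S4 to that methyl group stays as it is.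

How far a bond has come means the share that it has made of its change in Wiberg bond order between the path's two ends; energies are electronic, at B3LYP-D3(BJ)/def2-SVP, in the gas phase, counted from the minimum at the reactant end of the path. The step has a barrier of 13.8 kcal/mol and a reaction energy of -9.4 kcal/mol. At the saddle point C1-O3 measures 2.03 Å (bond order 0.39) and C8-S4 measures 2.48 Å (bond order 0.36). On the mean the two forming and breaking bonds have come 47% of their way at the saddle point; the 96 steps of its class computed alike show a median of 45%, eight of ten between 39% and 49%: this step lies inside that span. Of these steps the half with a reaction energy of -10.2 kcal/mol or under has its saddle points at a median of 43%, the other half at 47%: in this class the bonds have come less far at the saddle points of the more downhill steps; this step is of the less downhill half. From class to class: of the 154 classes computed alike, the third whose median reaction energies are the most downhill (-108.0 kcal/mol to -35.0 kcal/mol) has its classes' saddle points at a median of 26%, the middle third 39%, the third at the uphill end (-10.0 kcal/mol to +38.3 kcal/mol) 51%; this step's class, at -10.2 kcal/mol, is of the middle third; for related steps textbooks know this direction, the more downhill the earlier the saddle point, as the Hammond postulate. A next step of this step's class has 6 points to allow for around the class's median: eight of ten or more of its steps keep within that; less far the more downhill that next step is. Oxidised sulfur needs a larger basis than def2-SVP. With the geometries unchanged, a better level, ωB97M-V/def2-TZVP, gives this step a barrier of 26.6 kcal/mol and a reaction energy of +0.8 kcal/mol. At ωB97M-V/def2-TZVP the median reaction energy for this step's class would be about -1 kcal/mol in place of -10.2 kcal/mol. By experiment, the equilibrium between an allylic sulfoxide and its sulfenate usually lies on the side of the sulfoxide.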